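The reaction as drawn is `c1c(N2CC[N:3](Cc3oc([N+]([O-])=O)cc3)CC2)ccc(C)c1.C([CH2:4][Br:2])=C>>c1(oc(C[N+:3]2([CH2:4]C=C)CCN(CC2)c2ccc(C)cc2)cc1)[N+](=O)[O-].[Br-:2]`.

N3 is a ring nitrogen of the substrate. It carries a methylene group that links it to a furan ring, and that furan ring bears a nitro group. The other nitrogen of the same ring carries a methyl-substituted phenyl group. In the allyl bromide, C4 is a methylene carbon that stands between Br2 and a vinyl group.

In kind, the step is an SN2 attack on an alkyl halide by a tertiary amine.

Which bonds change? N3-C4 is the new bond and C4-Br2 breaks. In the product N3 carries a formal positive charge and four carbon substituents, and Br2 stands alone as bromide.

How high is the barrier of this step? And is that one number, or several numbers for the one saddle point?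

As a convention for what comes, gas-phase electronic energy is meant, measured from the separate molecules, save where noted. Behind the energies and geometries stands the neural network potential OrbMol v2. This step has a 23.9 kcal/mol barrier above the separate molecules, in electronic energy. The path was followed from a single starting conformer.

What becomes of this number when the kind of energy changes? Here the comparison runs from bare electronic energy to free energy. In the treatment of low modes after Grimme, each vibration's entropy lies between that of a harmonic oscillator and that of a free rotor, the softer vibrations lying closer to the rotor, while zero-point energy and enthalpy stay harmonic. Free energy (298 K and 1 atm, Grimme's treatment of low modes) instead of electronic energy raises the barrier measured from the separate molecules by 15.4 kcal/mol. The same saddle point carries a 39.3 kcal/mol barrier above the separate molecules, in free energy.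

And what of the zero? The calculation gives a 27.7 kcal/mol barrier above the partners' complex, in electronic energy. The electronic barrier is 3.8 kcal/mol higher from the complex of the two partners than from the separated molecules. The last figure for the one saddle point is a 30.8 kcal/mol barrier above the partners' complex, in free energy. The potential was built to copy ωB97M-V with def2-TZVPD.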